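`C[C:2]1=[C:4](c2ccncc2)[CH2:1][C:9](=[O:5])[CH2:6]1>>C[C:2]([C:4](c1ccncc1)=[CH2:1])=[CH2:6].[C-:9]#[O+:5]`

`CC(C)(C)[C:4]1=[C:2](C)[CH2:6][C:9](=[O:5])[CH2:1]1>>CC(C)(C)[C:4]([C:2](C)=[CH2:6])=[CH2:1].[C-:9]#[O+:5]`

Read from left to right, both reactions drawn here are of one class: each is a cheletropic loss of carbon monoxide from a cyclic ketone to a diene.

The single change between the two structures is the group on C4: a 4-pyridyl group in the 4-pyridyl member, a tert-butyl group in the tert-butyl member. Everything else in the drawing is shared. Each starting material is a five-membered cyclic ketone with one double bond in the ring and a methyl group on that double bond. Going round the ring, the carbonyl carbon C9 carries O5 and is joined to the methylene carbons C1 and C6. C1 is bonded to C4, C6 is bonded to C2, and C4 and C2 share the ring double bond. The methyl group stands on C2.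

In both members, two bonds break, C1-C9 and C6-C9, and the drawing has no bond forming. C1-C4 rises to a double bond, C2-C6 rises to a double bond, C9-O5 rises to a triple bond, and C4-C2 drops to a single bond. The varied group therefore sits directly on an atom of two bonds that change order, and next to C1, an end of a breaking bond. The products are carbon monoxide, made of C9 and O5, and an open-chain diene with C1 and C6 as its two methylene ends.

One set of geometries, from B3LYP-D3(BJ)/def2-SVP, serves both kinds of energy, and the harmonic frequencies come from there too; the level and the medium stay the same throughout: B3LYP-D3(BJ)/def2-SVP, in the gas phase; no lower barrier is named where the two lie within 1.0 kcal/mol; the zero of both barriers is the reactant at its lowest located minimum; for the free energies every molecule counts as an ideal gas at 1 atm and 298.15 K.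

The 4-pyridyl member comes to a barrier of 55.9 kcal/mol in electronic energy, the tert-butyl member to one of 58.2 kcal/mol, a gap of 2.3 kcal/mol with the 4-pyridyl member as the lower.

In free energy, the 4-pyridyl member has a barrier of 53.1 kcal/mol and the tert-butyl member one of 56.3 kcal/mol, a gap of 3.2 kcal/mol with the 4-pyridyl member as the lower.

With the change of the kind of energy the 4-pyridyl member's barrier moves by -2.8 kcal/mol and the tert-butyl member's by -1.9 kcal/mol; the gap, the tert-butyl member's barrier less the 4-pyridyl member's, goes from +2.3 kcal/mol to +3.2 kcal/mol: a move of 0.9 kcal/mol.

Taking the counted pairs of the class together, 320 pairs of 264 reactions, 3.0 kcal/mol is the median size of a barrier's move and 0.3 kcal/mol that of a gap's; eight of ten gaps move by 0.8 kcal/mol or less; of the 131 pairs with a called gap in electronic energy the order is the same in free energy for 111, the other way round for none and too close to call for 20; the class's count takes in this pair too.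

If a further pair of this class is in question, the gap in free energy is usually found within 0.8 kcal/mol of the gap in electronic energy; against a gap's 0.3 kcal/mol, a barrier's own median move is 3.0 kcal/mol: twice as much or more; these numbers leave aside how near the harmonic treatment comes to the truth.

This pair's own move of the gap, 0.9 kcal/mol, lies beyond the 0.8 kcal/mol that covers eight cases of ten; the 4-pyridyl member has the lower barrier in electronic energy and in free energy alike: the order holds.

How often such an estimate holds was counted on some computed cases of the class; for further cases it may hold less often.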